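`CC(=O)[N-:6]/[N+:5](C)=[N:9]/C.C=CC[CH:1]=[CH2:7]>>C=CC[C@@H:1]1[N:6](C(C)=O)[N:5](C)[N:9](C)[CH2:7]1`

`C/[N:9]=[N+:5](\C)[N-:6]C(=O)C(F)(F)F.C=CC[CH:1]=[CH2:7]>>C=CC[C@H:1]1[N:6](C(=O)C(F)(F)F)[N:5](C)[N:9](C)[CH2:7]1`

One class holds both reactions shown: taken from left to right as drawn, either one is a 1,3-dipolar cycloaddition of an azimine to an alkene.

The acetyl member and the trifluoroacetyl member start from the same alkene, `C=CC[CH:1]=[CH2:7]`, a five-carbon chain with a double bond at each end. C1 and C7 are the two carbons of the double bond that reacts: C7 is the end carbon, and C1 carries the allyl group. On the left-hand side of each reaction, this alkene stands beside an azimine, a chain of three nitrogens. N9 bears a methyl group and a double bond to N5, N5 bears a methyl group and a formal positive charge, and N6 bears a formal negative charge and an acyl group.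

On the right-hand side of each reaction stands one molecule with a ring of five atoms, running C1, N6, N5, N9, C7 and back to C1, and the formal charges are gone. Two bonds form, the same in both reactions: N9-C7 and N6-C1. N9-N5 drops to a single bond, and C7-C1 drops to a single bond. No link between two atoms is gone on the right-hand side.

The one group that is changed sits on N6, an atom that takes a new bond. The acetyl member has an acetyl group there, and the trifluoroacetyl member has a trifluoroacetyl group. On the left-hand side, N6 is an end of the nitrogen chain; on the right-hand side, it is a ring atom between N5 and C1, with the group still attached. The two groups differ at the carbon beyond the carbonyl carbon, one atom further off from N6, which carries three hydrogens in the acetyl member and three fluorines in the trifluoroacetyl member.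

A difference of 1.0 kcal/mol or less is too close to call; above that, the lower reaction energy is the more negative or less positive one; a reaction energy is, for both members, the difference between the separate, relaxed molecules of the two sides, left-hand side subtracted from right-hand side; structures are not part of the comparison: reactants and products are those of B3LYP-D3(BJ)/def2-SVP, and so are the harmonic frequencies; the four reaction energies are computed at B3LYP-D3(BJ)/def2-SVP for the gas phase; each free energy is that of ideal gases at 1 atm and 298.15 K; where two molecules become one, the free motion of two is traded for vibration in one, and the entropy so lost puts the reaction energy in free energy above the electronic one.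

In electronic energy, -52.1 kcal/mol is computed as the reaction energy of the acetyl member, -44.1 kcal/mol as that of the trifluoroacetyl member: a difference of 8.0 kcal/mol, and the acetyl member lies lower.

For the reaction energy in free energy the calculation returns -32.6 kcal/mol for the acetyl member and -24.8 kcal/mol for the trifluoroacetyl member: the acetyl member is lower in reaction energy by 7.8 kcal/mol.

Subtracting the acetyl member's reaction energy from the trifluoroacetyl member's gives the energy of a formal exchange: the trifluoroacetyl member's reaction forwards, the acetyl member's backwards.

As the kind of energy changes, the acetyl member's reaction energy shifts by +19.5 kcal/mol, the trifluoroacetyl member's by +19.3 kcal/mol; the difference reads +8.0 kcal/mol in electronic energy and +7.8 kcal/mol in free energy and so changes by 0.2 kcal/mol.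

For 289 pairs from 214 reactions of the class, signs aside, the median is 19.2 kcal/mol for a reaction energy's shift and 0.6 kcal/mol for a difference's change, and 1.0 kcal/mol bounds the change in eight pairs out of ten; for the 224 pairs that can be ranked in electronic energy, the ranking in free energy is the same in 208, reversed in none and too close to call in 16; this pair was itself counted.

If a further pair from the class is to be judged, take the difference as it stands in electronic energy and use that value in free energy: eight pairs out of ten stay within 1.0 kcal/mol; the ranking is kept in 208 of 224 ranked pairs; for a single reaction energy the median shift is 19.2 kcal/mol, two times the difference's 0.6 kcal/mol or more; the accuracy of the harmonic treatment is not what these counts test.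

In this pair the difference changes by 0.2 kcal/mol, within the rule's 1.0 kcal/mol; the acetyl member stays the lower member, in electronic energy and in free energy.

How often such an estimate holds was counted on some computed cases of the class; for further cases it may hold less often.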